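Given `[N-:5]=[N+:6]=[O:1]` and `CCO[CH:4]=[C:2](C)C`, which end of the three-atom chain, N5 or O1, comes to rest on the carbon that bears the two methyl groups?

Start with the alkene: C4 carries the ethoxy group and one hydrogen, C2 carries two methyl groups, and a double bond joins the two. In the other molecule N6 stands in the middle with a formal positive charge, N5 sits at one end with a formal negative charge, and O1 sits at the other end. Each end of this chain can go to either carbon, and that gives a fork.

On the methyl-bearing carbon at nitrogen path, drawn as `[N-:5]=[N+:6]=[O:1].CCO[CH:4]=[C:2](C)C>>CCO[C@H:4]1[O:1][N:6]=[N:5][C:2]1(C)C`, O1-C4 forms and N5-C2 forms, and the product is `CCO[C@H]1ON=NC1(C)C`. On the methyl-bearing carbon at oxygen path, drawn as `[N-:5]=[N+:6]=[O:1].CCO[CH:4]=[C:2](C)C>>CCO[C@H:4]1[N:5]=[N:6][O:1][C:2]1(C)C`, O1-C2 forms and N5-C4 forms, and the product is `CCO[C@H:4]1[N:5]=[N:6][O:1][C:2]1(C)C`. Each path closes a five-membered ring of C2, C4, O1, N5 and N6, and on each C4-C2 drops to a single bond and O1-N6 drops to a single bond. The two products are isomers: in one, C4 bears the ethoxy oxygen and O1, and C2 bears N5; in the other, C4 bears the ethoxy oxygen and N5, and C2 bears O1.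

To follow the new bonds, note that the bond orders are of Wiberg's kind, in the IAO basis, at B3LYP-D3(BJ)/def2-SVP. Three questions stay open. How far have the new bonds come at each transition state, how high does each barrier stand, and what sets the two saddle points apart?

The optimised saddle point, with the reacting atoms in a ring of five, has lengths of 2.22 Å for O1-C4 and 2.00 Å for N5-C2 at the transition state of the methyl-bearing carbon at nitrogen path. In bond order, O1-C4 has made 27% of its change in bond order, and N5-C2 has made 46% of its change in bond order.

The rival saddle point, again with a ring of five reacting atoms, has lengths of 2.11 Å for O1-C2 and 2.06 Å for N5-C4 at the transition state of the methyl-bearing carbon at oxygen path. Here O1-C2 has made 34% of its change in bond order, and N5-C4 has made 43% of its change in bond order.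

How high do these two structures stand above their common zero? The setting, unless another is named: electronic energy, ωB97M-V/def2-TZVP//B3LYP-D3(BJ)/def2-SVP, the gas phase, with a barrier measured from the separated molecules. In the calculation, going from the methyl-bearing carbon at nitrogen path to the methyl-bearing carbon at oxygen path raises the barrier in electronic energy above the separated molecules at ωB97M-V/def2-TZVP//B3LYP-D3(BJ)/def2-SVP in the gas phase by 3.6 kcal/mol, from 25.8 kcal/mol to 29.4 kcal/mol. On these barriers, the methyl-bearing carbon at nitrogen path is favoured over the methyl-bearing carbon at oxygen path, of the paths computed.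

Where do the saddle points stand along their paths? The transition state is early in both paths. And which new bond has come further on the nitrogen path? At the transition state of the methyl-bearing carbon at nitrogen path, O1-C4 is less advanced than N5-C2.

Turning to the two ring products, the reaction energy in electronic energy between the separate, relaxed molecules of the two sides at ωB97M-V/def2-TZVP//B3LYP-D3(BJ)/def2-SVP in the gas phase on the methyl-bearing carbon at nitrogen path, -18.4 kcal/mol, is lower than that on the methyl-bearing carbon at oxygen path, -13.9 kcal/mol.

One comparison of barriers remains: the barrier in electronic energy above the separated molecules at B3LYP-D3(BJ)/def2-SVP in the gas phase on the methyl-bearing carbon at oxygen path, 23.4 kcal/mol, is higher than that on the methyl-bearing carbon at nitrogen path, 19.8 kcal/mol.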